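How high is the barrier for the step drawn below, and what do you need to read off the structures before you can ask that properly?

Here is the reaction: `CC(C)(C)O[C@@:7](Oc1ccccc1)([NH2+:8]C1(C(=O)NCc2ccc(Cl)cc2)CCN(c2ccnc3[nH]ccc23)CC1)[O-:3].c1cc[nH:5][c:6](=[O:1])c1>>CC(C)(C)O[C@@:7](Oc1ccccc1)([NH:8]C1(C(=O)NCc2ccc(Cl)cc2)CCN(c2ccnc3[nH]ccc23)CC1)[OH:3].c1cc[n:5][c:6]([OH:1])c1`

As drawn, the step is a proton relay by way of 2-pyridone that turns a zwitterionic tetrahedral adduct into the neutral form.

Start with the substrate. What sits around the reacting atoms? C7 is bonded to O3, to N8, to a tert-butoxy oxygen and to a phenoxy oxygen. O3 carries a negative formal charge and N8 a positive one. N8 bears H8 and is bonded to a ring carbon that also bears an amide group. Now the pyridone: N5 carries H5 and sits next to C6, and C6 holds O1 in a double bond.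

Which bonds have to change? Two bonds form, O3-H5 and H8-O1, and two break, N8-H8 and N5-H5. In the products N8 is neutral, O3 bears the former H5, O1 bears the former H8, and N5 carries no hydrogen. O1-C6 is a double bond in the pyridone and a single bond in the product.

So what is open? Do the two hydrogens stand at like positions between their atoms at the saddle point?

Take the two bonds that break. In the reactants, the substrate has N8-H8 of length 1.05 Å at the start of the path, and the pyridone has N5-H5 at 1.04 Å at the path's start. And at the saddle point? N5-H5 at the saddle point, 1.31 Å, is longer than N8-H8, 1.12 Å.

Turn to the two bonds that form. O3-H5 at the saddle point, 1.19 Å, is shorter than H8-O1, 1.44 Å. For comparison, the products show an O3-H5 length of 0.98 Å at the path's product end and an H8-O1 distance of 0.99 Å at the end of the path.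

Lengths are one measure, and bond orders are another. Wiberg bond orders stem from GFN2-xTB. The saddle point has O3-H5 with a bond order of 0.46 at the transition state and H8-O1 with a bond order of 0.22. For the bonds that break, you read N8-H8 with a bond order of 0.66 and N5-H5 with a bond order of 0.41. What about the bonds next to the moving hydrogens, at O3 and O1? The same structure has C7-O3 with a bond order of 1.14 and O1-C6 with a bond order of 1.39.

Now back to the opening question, which needs energies.

Barriers start from the minimum on the reactant side, as gas-phase electronic energy, unless noted; in that minimum the molecules form a single complex.

Behind the structures and energies stands a neural network potential, OrbMol v2.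

How high is it, then? The calculation yields a barrier that comes to 5.1 kcal/mol. The path was followed from a single starting conformer.

And where does the step come out? It closes with a reaction energy of -7.5 kcal/mol from start to end of the path, with the products still together as one complex. The potential aims to copy ωB97M-V in def2-TZVPD. The energy of the saddle point was lowered by three tenths of a kcal/mol, a shift fitted to DFT on like steps.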